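`O=[C:6]1[CH2:9][C@H:2](c2ccc(C(F)(F)F)cc2)[O:1]1>>O=[C:6]=[CH2:9].FC(F)(F)c1ccc([CH:2]=[O:1])cc1`

`CCC[C@H:2]1[CH2:9][C:6](=O)[O:1]1>>CCC[CH:2]=[O:1].O=[C:6]=[CH2:9]`

Taken from left to right as drawn, the one reaction is a [2+2] cycloreversion of a beta-lactone to a ketene and a carbonyl compound and so is the other.

The single change between the two structures is the group on C2: a 4-(trifluoromethyl)phenyl group in the 4-(trifluoromethyl)phenyl member, a propyl group in the propyl member. On the left-hand side of each reaction stands one molecule, a beta-lactone built on a four-membered ring. Round that ring, O1 is bonded to C2, C2 to C9, C9 to C6 and C6 back to O1; C6 also carries the carbonyl oxygen, and C9 is a methylene carbon. The right-hand side holds two molecules in each member: ketene, made up of C6, C9 and the carbonyl oxygen, and an aldehyde, with C2 as its carbonyl carbon and O1 as its oxygen. Two bonds of the left-hand side are gone on the right: C9-C2 and O1-C6. The right-hand side has two double bonds that the left-hand side lacks: C9-C6 and C2-O1. The changed group sits directly on C2, an atom whose bonds change: on the left C2 is a ring atom, on the right the aldehyde carbon. In the 4-(trifluoromethyl)phenyl member, the trifluoromethyl part stands further off, at the opposite end of the benzene ring from C2. The ketene carries neither group.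

Either member's reaction energy is a difference between the separate, relaxed molecules of the two sides: right-hand side less left-hand side; the reaction energies compared are electronic ones, from the single level B3LYP-D3(BJ)/def2-SVP; in the solvent model no structure is relaxed again: reactants and products stand as optimised in the gas phase; lower means further towards the negative; at 1.0 kcal/mol or less apart, two reaction energies are too close to call.

For the reaction energy in the gas phase the calculation returns 27.1 kcal/mol for the 4-(trifluoromethyl)phenyl member and 30.9 kcal/mol for the propyl member; the difference comes to 3.8 kcal/mol, and the lower value belongs to the 4-(trifluoromethyl)phenyl member.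

Taken in a conductor-like polarizable continuum model of acetonitrile, the reaction energy is 28.0 kcal/mol in the 4-(trifluoromethyl)phenyl member's case and 31.3 kcal/mol in the propyl member's: a difference of 3.3 kcal/mol, and the 4-(trifluoromethyl)phenyl member lies lower.

Run the propyl member's reaction forwards and the 4-(trifluoromethyl)phenyl member's backwards, on paper: the energy of that exchange is the propyl member's reaction energy less the 4-(trifluoromethyl)phenyl member's.

Putting the conductor-like model of acetonitrile in place of the gas phase shifts the 4-(trifluoromethyl)phenyl member's reaction energy by +0.9 kcal/mol and the propyl member's by +0.4 kcal/mol; the difference reads +3.8 kcal/mol in the gas phase and +3.3 kcal/mol in the conductor-like model of acetonitrile and so changes by 0.5 kcal/mol.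

For this class the count runs over 170 pairs, which draw on 138 reactions: signs aside, the median is 0.4 kcal/mol for a reaction energy's shift and 0.5 kcal/mol for a difference's change, and 1.0 kcal/mol bounds the change in eight pairs out of ten; for the 136 pairs that can be ranked in the gas phase, the ranking in the conductor-like model of acetonitrile is the same in 129, reversed in none and too close to call in 7; this pair was itself counted.

On a further pair from this class, the difference in the gas phase is kept as the estimate in the conductor-like model of acetonitrile, with 1.0 kcal/mol either way covering eight cases out of ten; the lower member stays the lower in 129 of 136 pairs that can be ranked; here the difference is no steadier than a single reaction energy, whose median shift is 0.4 kcal/mol against 0.5 kcal/mol; the 1.0 kcal/mol reflects how the differences scatter, not how accurate the continuum model is.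

This pair: a change of 0.5 kcal/mol in the difference, within the 1.0 kcal/mol that covers eight pairs in ten; the ranking is the same both times: the 4-(trifluoromethyl)phenyl member lies lower in the gas phase and in the conductor-like model of acetonitrile.

How often such an estimate holds was counted on some computed cases of the class; for further cases it may hold less often.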